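What could the forecaster see, and what stayed hidden? It saw the reaction as drawn, `N/[N:8]=[CH:9]\N.[H]/N=[CH:3]\[NH2:2]>>[H]/N=[CH:3]\[N:8](N)[CH:9](N)[NH2:2]`. It also had the list of changing bonds, the level of theory and the medium. Every number of the calculation stayed hidden from it.

What do the structures say on their own? Partner A is `N/[CH:9]=[N:8]\N`, which bears N8 and C9, and partner B is `[H]/N=[CH:3]\[NH2:2]`, which bears N2 and C3. N8 and C9 each carry an amino group, and N8 is joined to C9 by a double bond. In partner B, C3 carries N2 and a double bond to an imino nitrogen. In the product, N8 is bonded to C3, to C9 and to its amino group, while C9 holds N2 and its own amino group. So N2 moves from C3 to C9. C9-N2 forms, N8-C3 forms, N2-C3 breaks, and C9-N8 drops to a single bond.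

What barrier did this suggest? The forecaster pictured N2, C3, N8 and C9 in a ring of four atoms with partial bonds all round. It reasoned that N2-C3 would resist stretching, since conjugation of the N2 lone pair should give that bond double-bond character. It reasoned that N8 would be a weak attacker at C3, on the mistaken premise that its lone pair is already engaged in the pi system of partner A; that lone pair in fact lies in the plane, orthogonal to the pi system. The forecaster judged that both features would add to the climb, and it guessed one figure for the barrier.

What geometry did it picture? The forecaster assumed a synchronous exchange. It expected C9-N2 and N2-C3 to stand at a like stage of making and breaking. It expected N2-C3 to be the shorter of the two, since N2 should stay partly conjugated to C3. It guessed a length for each of these two bonds. The forecaster concluded that the transition state would be central, since the bond orders should be balanced.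

How long is the forming C9-N2 bond in the calculation? The computed path shows a C9-N2 distance of 1.44 Å at the product end of the path, and the optimised geometry carries a C9-N2 distance of 1.82 Å at the transition state. The forecast of 1.98 Å for C9-N2 came out 0.16 Å too long.

And the bond that breaks? This bond starts as an N2-C3 distance of 1.37 Å at the reactant end of the path and stretches to an N2-C3 distance of 1.56 Å at the transition state. The forecast of 1.85 Å for N2-C3 came out 0.29 Å too long.

Where does the other new bond stand? The optimised geometry has an N8-C3 distance of 1.69 Å, on the way to an N8-C3 distance of 1.39 Å at the product end of the path. N8-C3 at the transition state, 1.69 Å, is shorter than C9-N2, 1.82 Å. N8-C3 at the transition state, 1.69 Å, is longer than N2-C3, 1.56 Å.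

How far have the bonds come by this point? Charges are IAO charges and bond orders are Wiberg bond orders in the IAO basis, at B3LYP-D3(BJ)/def2-SVP. The two new bonds show a C9-N2 bond order of 0.53 at the transition state and an N8-C3 bond order of 0.64. The two bonds already present show an N2-C3 bond order of 0.81 and a C9-N8 bond order of 1.11. C9-N2 has covered 51% of the way to its product bond order, while N8-C3 has covered 56% of the way to its product bond order. N2-C3 has covered 34% of the way to its product bond order. On average the three forming and breaking bonds stand at 47% of their change in bond order, and the calculation assigns a synchronicity of 0.86 at the transition state. The blind forecast that the transition state would be central holds: the transition state is central. N8-C3 is further along than N2-C3 at the transition state, and along the path the bonds change in one stage.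

Which frontier orbitals of the pair stand nearest? The gap from the HOMO of partner A to the LUMO of partner B at B3LYP-D3(BJ)/def2-SVP, 6.5 eV, is smaller than the gap from the HOMO of partner B to the LUMO of partner A at B3LYP-D3(BJ)/def2-SVP, 7.5 eV.

What does it cost to bring the partners to this geometry? The level is ωB97M-V/def2-TZVP//B3LYP-D3(BJ)/def2-SVP in the gas phase and the energies are given in electronic energy, unless something else is named; a barrier is counted from the complex of the two partners. The electronic distortion energy of partner A at B3LYP-D3(BJ)/def2-SVP in the gas phase, 22.6 kcal/mol, is smaller than that of partner B, 32.1 kcal/mol. The 22.6 kcal/mol of electronic energy to distort partner A, the 32.1 kcal/mol of electronic energy to distort partner B and the electronic interaction energy of -5.7 kcal/mol between them add up to the barrier of 49.0 kcal/mol in electronic energy above the separated molecules at B3LYP-D3(BJ)/def2-SVP in the gas phase.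

How do the two ends of the path compare? The step closes with a reaction energy of 1.5 kcal/mol in electronic energy between the minima at the two ends of the path at ωB97M-V/def2-TZVP//B3LYP-D3(BJ)/def2-SVP in the gas phase.

And how high is the step itself? The climb comes out as a 58.4 kcal/mol barrier in electronic energy above the complex of the two partners at ωB97M-V/def2-TZVP//B3LYP-D3(BJ)/def2-SVP in the gas phase. The blind forecast of 38.0 kcal/mol for the barrier in electronic energy above the complex of the two partners at ωB97M-V/def2-TZVP//B3LYP-D3(BJ)/def2-SVP in the gas phase came out 20.4 kcal/mol too low.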